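`CC[C:5]#[N+:2][O-:8].CS[CH:1]=[CH2:3]>>CC[C:5]1=[N:2][O:8][C@@H:1](SC)[CH2:3]1`

`Cl[C:5]#[N+:2][O-:8].CS[CH:1]=[CH2:3]>>CS[C@H:1]1[O:8][N:2]=[C:5](Cl)[CH2:3]1`

The two reactions drawn here belong to one class: read from left to right, each is a 1,3-dipolar cycloaddition of a nitrile oxide to an alkene.

Same in both reactions: the alkene partner is methyl vinyl sulfide, with a methylthio group on C1 and C3 as the bare methylene end of the double bond. Same too is the core of the nitrile oxide: C5 triple-bonded to N2, N2 with the formal plus charge and bonded to O8, O8 with the formal minus charge. Two bonds form in each reaction: C5-C3 and O8-C1. C5-N2 drops to a double bond and C3-C1 drops to a single bond; no bond breaks as drawn. The one change is the group on C5: an ethyl group in the ethyl member, a chlorine atom in the chloro member. C5 gains a bond, so the group sits directly on a reacting atom. Each product is a ring of five atoms, C5, N2, O8, C1 and C3, with the methylthio group on C1 and the varied group on C5.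

No structure is optimised anew for either level: the geometries are those of B3LYP-D3(BJ)/def2-SVP; every barrier below is an electronic energy in the gas phase; gaps of 1.0 kcal/mol or less are left uncalled; both members' barriers are counted from the separated molecules.

The ethyl member comes to a barrier of 13.3 kcal/mol at M06-2X/def2-TZVP, the chloro member to one of 8.5 kcal/mol, a gap of 4.8 kcal/mol with the chloro member as the lower.

For the ethyl member the barrier at ωB97M-V/def2-TZVP is 11.3 kcal/mol, for the chloro member it is 6.5 kcal/mol, a gap of 4.8 kcal/mol with the chloro member as the lower.

Set against M06-2X/def2-TZVP, ωB97M-V/def2-TZVP moves the ethyl member's barrier by -2.0 kcal/mol and the chloro member's by -2.0 kcal/mol: taken as the chloro member's barrier less the ethyl member's, the gap is -4.8 kcal/mol before the change and after, no move to the tenth.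

Over 865 counted pairs, made of 961 reactions of this class, barriers move by 3.1 kcal/mol in the median, gaps by 0.2 kcal/mol, each taken without its sign; in eight of ten pairs the gap moves by 0.6 kcal/mol at most; 479 of the pairs have a gap that is called at M06-2X/def2-TZVP: at ωB97M-V/def2-TZVP the order is kept in 462 of these, turned round in none and too close to call in 17; the count holds this pair too.

When a further pair of the class is taken up, take the gap at M06-2X/def2-TZVP as the estimate of the gap at ωB97M-V/def2-TZVP, usually to within 0.6 kcal/mol; the barriers themselves move at least twice as far: 3.1 kcal/mol in the median against 0.2 kcal/mol; the 0.6 kcal/mol comes from the spread of the gaps' moves and holds nothing of the error of either level.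

The gap of this pair moves by 0.0 kcal/mol, which lies within the 0.6 kcal/mol of eight in ten; and the order stands: the lower barrier is the chloro member's at M06-2X/def2-TZVP and at ωB97M-V/def2-TZVP.

How often such an estimate holds was counted on some computed cases of the class; for further cases it may hold less often.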